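On the ketene `CC[C:4](C)=[C:7]=O`, the end carbon C4 carries a methyl group and an ethyl group and has no hydrogen; it is double-bonded to the middle carbon C7, which holds the ketene oxygen by a second double bond. The partner is butanal, `CCC[CH:9]=[O:1]`, an aldehyde: its carbonyl carbon C9 carries one hydrogen and a propyl chain, and O1 is its carbonyl oxygen. When the two molecules combine, two bonds form: C4-C9 joins the end carbon of the ketene to the aldehyde carbon, and C7-O1 joins the middle carbon of the ketene to the aldehyde oxygen. In the same step, C4-C7 drops to a single bond and C9-O1 drops to a single bond. As drawn, no bond breaks. The product `CCC[C@H:9]1[O:1][C:7](=O)[C@@:4]1(C)CC` contains a new four-membered ring of three carbons and one oxygen. C4 now has four carbon neighbours, and C9 and C7 are each singly bonded to the ring oxygen O1. C7 is now the carbonyl carbon of a cyclic ester. C4 and C9 are both drawn as stereocentres. As drawn, this reaction is a [2+2] cycloaddition of a ketene with a carbonyl compound to a beta-lactone; a card (the numbers of one class's reactions, counted together) of that class is counted over 43 such reactions that we have computed ourselves; they all pair dichloroketene, or a ketene with a methyl group and a further group on its end carbon, with an aliphatic aldehyde. At ωB97M-V/def2-TZVP//B3LYP-D3(BJ)/def2-SVP in the gas phase, all energies are electronic; a barrier counts from the separated molecules. The barriers on the card centre on a median of 20.5 kcal/mol and, for eight of ten, stay between 14.8 kcal/mol and 26.1 kcal/mol. As an estimate for a member left out, the median of the others has a mean absolute error of 3.4 kcal/mol; for 37% of the members it lies within two kcal/mol. Made without this reaction, the estimate is 20.3 kcal/mol. 26.2 kcal/mol is the barrier from this reaction's own calculation. Against the card's middle eight tenths this barrier lies at the span's upper edge, within 0.1 kcal/mol of that end. The estimate came out 5.9 kcal/mol too low, a miss larger than the card's mean error of 3.4 kcal/mol. At the saddle point, for C4-C9 eight of ten of the card's reactions have 2.11 Å to 2.60 Å, the card estimates 2.39 Å, and the calculation gives 2.39 Å; for C7-O1 eight of ten of the card's reactions have 1.58 Å to 2.08 Å, the card estimates 1.86 Å, and the calculation gives 1.78 Å.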